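Question: for the methyl shift that turns `[CH2:2]=[N:4]/[N:5]=[N:7]\[C:9](C)(C)[CH3:8]` into `[CH2-]N(C)N=[N+]=C(C)C`, how high is the barrier, and how does the number differ from one level of theory to another when the structures are kept as optimised?

Answer. One bond is made and one is broken. C8-N4 forms, and C9-C8 breaks. With labels the step is `C[C:9](C)(/[N:7]=[N:5]\[N:4]=[CH2:2])[CH3:8]>>C[C:9](C)=[N+:7]=[N:5][N:4]([CH2-:2])[CH3:8]`. In the reactant, C9 is the quaternary carbon of the tert-butyl group. It carries three methyl groups, C8 among them, and it is joined to N7. From N7 the chain runs through N5 and N4 to the terminal methylene carbon C2. The methyl carbon C8 leaves C9 and arrives at N4, which lies three atoms along the chain from C9. The drawn structures show what goes with this transfer. C9-N7 rises to a double bond, and C2-N4 drops to a single bond. In the product as drawn, N7 bears a positive formal charge and C2 a negative one, while N4 holds both C8 and C2.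

What remains open is a matter of energy. How high is the saddle point of this methyl transfer above the reactant minimum? What do the other levels give as single points on the optimised structures? Where does the product minimum lie against the reactant minimum?

The convention comes before any number: the level is B3LYP-D3(BJ)/def2-SVP in the gas phase and the energies are given in electronic energy, unless something else is named; a barrier is counted from the minimum at the reactant end of the path.

For the height of the saddle point, the barrier in electronic energy above the minimum at the reactant end of the path in the gas phase, always with the saddle point and the minima on both sides as optimised at B3LYP-D3(BJ)/def2-SVP, comes to 60.0 kcal/mol at B3LYP-D3(BJ)/def2-SVP, 61.6 kcal/mol at B3LYP/def2-SVP, 69.6 kcal/mol at M06-2X/def2-TZVP and 71.5 kcal/mol at ωB97M-V/def2-TZVP.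

Now the two ends of the path. The geometry's own level has a 3.4 kcal/mol reaction energy in electronic energy between the minima at the two ends of the path at B3LYP-D3(BJ)/def2-SVP in the gas phase. The same functional with the dispersion term left out yields a 1.5 kcal/mol reaction energy in electronic energy between the minima at the two ends of the path at B3LYP/def2-SVP//B3LYP-D3(BJ)/def2-SVP in the gas phase. Next in the order of the levels stands an 8.4 kcal/mol reaction energy in electronic energy between the minima at the two ends of the path at M06-2X/def2-TZVP//B3LYP-D3(BJ)/def2-SVP in the gas phase. The remaining level returns an 11.9 kcal/mol reaction energy in electronic energy between the minima at the two ends of the path at ωB97M-V/def2-TZVP//B3LYP-D3(BJ)/def2-SVP in the gas phase.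

The shifts of the barrier are taken in the same order of levels. Set against B3LYP-D3(BJ)/def2-SVP, B3LYP/def2-SVP//B3LYP-D3(BJ)/def2-SVP raises the barrier, counted from the minimum at the reactant end of the path, by 1.6 kcal/mol, both in electronic energy in the gas phase. Set against B3LYP-D3(BJ)/def2-SVP, M06-2X/def2-TZVP//B3LYP-D3(BJ)/def2-SVP raises the barrier, counted from the minimum at the reactant end of the path, by 9.6 kcal/mol, both in electronic energy in the gas phase. Set against B3LYP-D3(BJ)/def2-SVP, ωB97M-V/def2-TZVP//B3LYP-D3(BJ)/def2-SVP raises the barrier, counted from the minimum at the reactant end of the path, by 11.5 kcal/mol, both in electronic energy in the gas phase.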